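The dimethoxymethyl member: `C[CH2:8][OH:6].COC(OC)/[CH:1]=[N:3]/C>>C[CH:8]=[O:6].COC(OC)[CH2:1][NH:3]C`

The 3-pyridyl member: `C[CH2:8][OH:6].C/[N:3]=[CH:1]/c1cccnc1>>C[CH:8]=[O:6].C[NH:3][CH2:1]c1cccnc1`

One class holds both reactions shown: taken from left to right as drawn, either one is an uncatalysed transfer of two hydrogens from an alcohol to an imine.

The dimethoxymethyl member and the 3-pyridyl member share ethanol on the left-hand side and acetaldehyde on the right-hand side. In ethanol, H8 is bound to C8 and H6 to O6. Beside it on the left-hand side of each member stands an imine with a double bond between C1 and N3 and a methyl group on N3. The right-hand side of each member holds, beside acetaldehyde, a secondary amine in which C1 bears the former H8 and N3 bears the former H6. In both members, two bonds form, H8-C1 and H6-N3, and two break, H8-C8 and O6-H6. C8-O6 rises to a double bond, and C1-N3 drops to a single bond. The one group that is changed is the group on C1. In the dimethoxymethyl member, it is a carbon bearing two methoxy groups and one hydrogen. In the 3-pyridyl member, it is a six-membered ring with one ring nitrogen, attached through the ring carbon one atom removed from that nitrogen. On both sides of each member, this group sits directly on C1, an atom whose bonds change.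

What is compared throughout is the electronic reaction energy in the gas phase; reaction energies are ranked with their signs, the more negative being the lower, and not ranked at 1.0 kcal/mol or less apart; the four numbers rest on the structures optimised at B3LYP-D3(BJ)/def2-SVP; a reaction energy is, for both members, the difference between the separate, relaxed molecules of the two sides, left-hand side subtracted from right-hand side. At B3LYP-D3(BJ)/def2-SVP, -9.1 kcal/mol is computed as the reaction energy of the dimethoxymethyl member, -2.7 kcal/mol as that of the 3-pyridyl member, so that the dimethoxymethyl member lies 6.4 kcal/mol lower. The reaction energies at B3LYP-D3(BJ)/def2-TZVP are -6.8 kcal/mol (the dimethoxymethyl member) and -1.1 kcal/mol (the 3-pyridyl member), so that the dimethoxymethyl member lies 5.7 kcal/mol lower. Run the 3-pyridyl member's reaction forwards and the dimethoxymethyl member's backwards, on paper: the energy of that exchange is the 3-pyridyl member's reaction energy less the dimethoxymethyl member's. The step from B3LYP-D3(BJ)/def2-SVP to B3LYP-D3(BJ)/def2-TZVP changes the reaction energy of the dimethoxymethyl member by +2.3 kcal/mol and that of the 3-pyridyl member by +1.6 kcal/mol; the difference between the two changes by 0.7 kcal/mol, from +6.4 kcal/mol to +5.7 kcal/mol. From 154 reactions of this class 166 pairs were formed and counted: by size, reaction energies shift by 2.0 kcal/mol in the median and differences change by 0.3 kcal/mol; eight in ten differences change by no more than 0.7 kcal/mol; a lower member can be named at B3LYP-D3(BJ)/def2-SVP in 111 pairs: at B3LYP-D3(BJ)/def2-TZVP the same member is lower in 110, the other in none, and the call is too close in 1; that count includes this pair. For a pair of the class that was not counted, the difference at B3LYP-D3(BJ)/def2-SVP is kept as the estimate at B3LYP-D3(BJ)/def2-TZVP, with 0.7 kcal/mol either way covering eight cases out of ten; the lower member stays the lower in 110 of 111 pairs that can be ranked; one reaction energy alone shifts by 2.0 kcal/mol in the median, at least double the 0.3 kcal/mol of a difference; the counts compare one setting with the other and give no verdict on either level. This pair's own difference changes by 0.7 kcal/mol between the two settings, within the rule's 0.7 kcal/mol; the ranking is the same both times: the dimethoxymethyl member lies lower at B3LYP-D3(BJ)/def2-SVP and at B3LYP-D3(BJ)/def2-TZVP.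

How often such an estimate holds was counted on some computed cases of the class; for further cases it may hold less often.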